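I start with what sits where. The reaction as drawn is `[H]/N=[C:5](\C)[C:3](C)(C)[C:7](=O)[NH2:2]>>C[C:3](C)=[C:7]=O.[H]/N=[C:5](\C)[NH2:2]`. C3 is a quaternary carbon. It carries two methyl groups and stands between C5 and C7. C5 is an imine carbon. It carries one methyl group and a double bond to a nitrogen that bears a hydrogen. C7 is a carbonyl carbon. It carries the oxygen and the amide nitrogen N2. So the reactant is an open chain that runs N2, C7, C3, C5, with no ring anywhere.

Now the two fragments on the right. One is `C[C:3](C)=[C:7]=O`, which holds C3 and C7 and the oxygen, with its two methyl groups still on C3. The other is `[H]/N=[C:5](\C)[NH2:2]`, which holds C5 with its methyl group, its imine nitrogen and N2.

What has to happen? I count it off. C5-N2 forms. C3-C5 breaks. C7-N2 breaks. C3-C7 rises to a double bond. That makes one bond formed and two broken. N2 starts on C7 and ends on C5. No hydrogen moves, and the methyl groups stay where they are. The oxygen stays on C7. The imine nitrogen stays on C5. At the transition state the reacting atoms C3, C5, N2 and C7 form a ring of four atoms.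

What would one expect from these structures? The forecaster reasoned that C5 would be electrophilic. It reasoned, mistakenly, that N2 would be the only nucleophile at hand: the carbonyl oxygen and the imine nitrogen are nucleophilic too. The forecaster expected N2 to begin bonding to C5 before the old bonds gave way. Only once that bond was substantially made should C3-C5 and C7-N2 let go. The forecaster pictured a single transition state roughly midway along the path. That transition state would divide an addition-like phase from a fragmentation-like phase. The forecaster argued that a four-centre process with poor orbital overlap would be expensive. It expected the loss of the delocalisation of N2 into the carbonyl to add to the cost. The forecaster concluded that the barrier would be high.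

Now I follow the path itself, and I fix my terms before any number. Energies are given in electronic energy at B3LYP-D3(BJ)/def2-SVP in the gas phase, unless something else is named, and a barrier is counted from the minimum at the reactant end of the path. Bond orders are Wiberg bond orders in the IAO basis and charges are IAO charges.

Where do C5-N2, C3-C5 and C7-N2 stand at the opening of the stretch? 1% into the stretch of the path in which the bonds change, the electronic energy at B3LYP-D3(BJ)/def2-SVP in the gas phase stands at 21.4 kcal/mol above the minimum at the reactant end of the path; C5-N2 is 2.26 Å long (bond order 0.05), C3-C5 is 1.61 Å long (0.91), C7-N2 is 1.38 Å long (1.16).

Next I want the top of the climb. Where on the path does the saddle point lie? The transition state lies at 37% of the stretch of the path in which the bonds change. The blind forecast that the transition state would be central holds: judged by how far the bond changes have come, the transition state is central.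

How high is that saddle point? The climb comes out as a 75.4 kcal/mol barrier in electronic energy above the minimum at the reactant end of the path at B3LYP-D3(BJ)/def2-SVP in the gas phase. Right beside it stands a 75.8 kcal/mol barrier in electronic energy above the minimum at the reactant end of the path at ωB97M-V/def2-TZVP//B3LYP-D3(BJ)/def2-SVP in the gas phase. On the height, the blind forecast of 44.0 kcal/mol for the barrier in electronic energy above the minimum at the reactant end of the path at B3LYP-D3(BJ)/def2-SVP in the gas phase lies 31.4 kcal/mol under the calculated value.

Do the bonds change together or one after the other? I take them one at a time. For the new bond, C5-N2 reaches half of its change at 35% of the stretch of the path in which the bonds change. For the bond that joins the two fragments, C3-C5 reaches half of its change at 39% of that stretch. For the old bond to N2, C7-N2 reaches half of its change at 59% of that stretch. I commit to the one statement the calculation allows: along the path C5-N2 changes before C7-N2. As for the sequence of the remaining pair, the blind forecast that C5-N2 would change before C3-C5 along the path stays open: the calculation does not settle it.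

How many stages does the path have? The forecast that the path would run in two stages does not hold: along the path the bonds change in one stage.

One look remains. I go to the last point I follow and read the same three bonds again. 99% into the stretch of the path in which the bonds change, the electronic energy at B3LYP-D3(BJ)/def2-SVP in the gas phase stands at 44.1 kcal/mol above the minimum at the reactant end of the path; C5-N2 is 1.40 Å long (bond order 1.10), C3-C5 is 2.82 Å long (0.01), C7-N2 is 2.31 Å long (0.11). The point at 99% of that stretch is not the path's end: its energy stands 13.7 kcal/mol above the minimum at the product end of the path. The step has a reaction energy in electronic energy between the minima at the two ends of the path at B3LYP-D3(BJ)/def2-SVP in the gas phase that comes to 30.4 kcal/mol.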